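The question is how the four ways of adding the nitrile oxide `[O-][N+]#CC(F)(F)F` across a ring double bond of the bromoquinone `O=C1C=CC(=O)C(Br)=C1` compare in barrier.

In the nitrile oxide, `FC(F)(F)[C:7]#[N+:3][O-:5]`, C7 carries the trifluoromethyl group, N3 stands in the middle and O5 is the other end. The quinone ring holds two carbonyl groups and two carbon-carbon double bonds. One of these double bonds, labelled in `O=C1C=CC(=O)[CH:1]=[C:4]1Br`, joins C4, which carries the bromine, to C1, which carries a hydrogen. The other, labelled in `O=C1C=C(Br)C(=O)[CH:8]=[CH:10]1`, joins C8 and C10, each with a hydrogen. C8 stands next to the carbonyl carbon that adjoins the bromine-bearing carbon, and C10 stands next to the other carbonyl carbon.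

Each path forms two new bonds, one to C7 and one to O5, and the reacting atoms form a ring of five atoms at each transition state. Path 3 joins C7 to C4 and O5 to C1, giving `O=C1C=CC(=O)[C@:4]2(Br)[C:7](C(F)(F)F)=[N:3][O:5][C@H:1]12`. Path 2 forms C7-C8 and O5-C10, giving `O=C1C(Br)=CC(=O)[C@@H:10]2[O:5][N:3]=[C:7](C(F)(F)F)[C@H:8]12`. Path 1 forms C7-C10 and O5-C8, giving `O=C1C=C(Br)C(=O)[C@@H:8]2[O:5][N:3]=[C:7](C(F)(F)F)[C@H:10]12`. Path 4 forms C7-C1 and O5-C4, giving `O=C1C=CC(=O)[C@]2(Br)ON=C(C(F)(F)F)[C@H]12`. In each path the ring double bond that reacts drops to a single bond, and the C7-N3 triple bond drops to a double bond.

The forecaster mistook C7 for the nucleophilic end, which in a nitrile oxide is the oxygen, and so reasoned that O5 would come second. It thought that bromine on C4 would push electron density into the C1 and C4 pair and would stand in the way of the approaching partner. The forecaster expected that paths 1 and 2 would therefore lie below paths 3 and 4. The forecaster reasoned that the carbonyl group flanked by the bromine-bearing carbon would withdraw more strongly and that C10 would be the more electrophilic site for the supposedly nucleophilic C7. The forecaster judged that path 1 would have the lowest barrier and that path 2 would sit a little above it. On the same premise about C7, path 4 should be the milder route on the brominated bond, with C7 on the more electrophilic C1 and O5 on C4. Path 3 should be the highest of all, since it would press C7 against the bromine on C4 and would build a quaternary carbon there.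

The level is ωB97M-V/def2-TZVP//B3LYP-D3(BJ)/def2-SVP in the gas phase and the energies are given in electronic energy, unless something else is named; a barrier is counted from the separated molecules. On the four barriers, the blind forecast that the barriers would rise in the order path 1, path 2, path 4 and path 3 holds as far as the calculation tells them apart: in rising order of the barrier in electronic energy above the separated molecules at ωB97M-V/def2-TZVP//B3LYP-D3(BJ)/def2-SVP in the gas phase: path 1, 10.4 kcal/mol, and path 2, 10.4 kcal/mol, and path 4, 11.0 kcal/mol, about the same; path 3, 13.8 kcal/mol.

On the double bond between C8 and C10, the barrier in electronic energy above the separated molecules at ωB97M-V/def2-TZVP//B3LYP-D3(BJ)/def2-SVP in the gas phase of path 2 and that of path 1 lie 0.0 kcal/mol apart, which counts as about the same. Path 2 and path 1 lie too close to name a winner. Across all four paths the calculation comes to a range of 3.4 kcal/mol between the lowest and the highest value of the barrier in electronic energy above the separated molecules at ωB97M-V/def2-TZVP//B3LYP-D3(BJ)/def2-SVP in the gas phase in the series.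

By bond order is meant the Wiberg bond order in the IAO basis, by charge the IAO charge, at B3LYP-D3(BJ)/def2-SVP. How far have the new bonds come at the saddle points? The transition state is early in all four paths. Taking the paths in turn, on average the two forming bonds stand at 30% of their change in bond order at the transition state of path 3, with a synchronicity of 0.89 at the transition state of path 3. Next, on average the two forming bonds stand at 27% of their change in bond order at the transition state of path 2, beside a synchronicity of 0.84 at the transition state of path 2. Then on average the two forming bonds stand at 27% of their change in bond order at the transition state of path 1, and this structure has a synchronicity of 0.82 at the transition state of path 1. Finally, on average the two forming bonds stand at 26% of their change in bond order at the transition state of path 4, with a synchronicity of 0.67 at the transition state of path 4. At the transition state of path 4, C7-C1 is further along than O5-C4.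

The two ring carbons that take up the new bonds carry a charge of -0.11 e on C4 at the transition state of path 3 and a charge of -0.14 e on C1. Next come a charge of -0.18 e on C8 at the transition state of path 2 and a charge of -0.14 e on C10. Then come a charge of -0.18 e on C10 at the transition state of path 1 and a charge of -0.14 e on C8. The fourth pair is a charge of -0.18 e on C1 at the transition state of path 4 and a charge of -0.09 e on C4.

As for the overall reaction, in rising order of the reaction energy in electronic energy between the separate, relaxed molecules of the two sides at ωB97M-V/def2-TZVP//B3LYP-D3(BJ)/def2-SVP in the gas phase: path 4, -45.6 kcal/mol, and path 1, -45.0 kcal/mol, and path 2, -44.9 kcal/mol, about the same; path 3, -41.9 kcal/mol.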